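Take this step as drawn, class: `C[C:3]1=[CH:4][CH:6]=[CH:8]C1.CCC[CH:5]=[O:9]>>CCC[C@@H:5]1[C@:3]2(C)C[C@@H:8]([CH:6]=[CH:4]2)[O:9]1`. Seeing only these structures, the forecaster thought that a plain aldehyde would be sluggish with a hydrocarbon diene.

As drawn, from left to right, this step is a hetero-Diels-Alder reaction of a diene with a heterodienophile. Partner A is `C[C:3]1=[CH:4][CH:6]=[CH:8]C1`, which bears C3, C4, C6 and C8, and partner B is `CCC[CH:5]=[O:9]`, which bears C5 and O9.

Read the drawing with me. Partner A is a ring of five carbons. In it C3 bears the methyl group, and C8 is joined to C3 through the ring methylene. Partner B carries a propyl chain on C5. Which bonds must change? Two bonds form, C3-C5 and C8-O9. C4-C6 rises to a double bond, while C3-C4, C6-C8 and C5-O9 each drop to a single bond.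

Now put yourself in the forecaster's place, with no calculation at hand. How high should the climb be? The forecaster reasoned that the carbonyl group lacked any activating group and that the methyl group made the diene only mildly donating. It expected the oxygen end to meet a diene terminus with poor overlap. The forecaster concluded that the step would be slow without a catalyst.

And the two new bonds? The forecaster reasoned that C5 was the electrophilic end and, probably mistakenly, that the methyl group made C3 the more nucleophilic terminus, a role that such a group usually gives to the far terminus, C8. It argued that C3-C5 would therefore be the closer contact at the transition state. It thought that the oxygen lone pair would engage later and that C8-O9 would stay the more stretched contact.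

What about the look of the transition state? The forecaster judged that moderate exothermicity and substantial but incomplete bond formation would make it central.

Now turn to the calculation. Unless something else is named, an energy here is an electronic energy at ωB97M-V/def2-TZVP on geometries from B3LYP-D3(BJ)/def2-SVP in the gas phase and a barrier is counted from the separated molecules. How high is the climb? Keeping the structures of the saddle point and of the minima on both sides as B3LYP-D3(BJ)/def2-SVP gave them, the barrier in electronic energy above the separated molecules in the gas phase is 20.4 kcal/mol at B3LYP-D3(BJ)/def2-SVP, 27.4 kcal/mol at B3LYP/6-31G(d), 22.9 kcal/mol at M06-2X/6-311+G(d,p), 24.3 kcal/mol at M06-2X/def2-TZVP and 23.5 kcal/mol at ωB97M-V/def2-TZVP. The blind forecast of 28.0 kcal/mol for the barrier in electronic energy above the separated molecules at ωB97M-V/def2-TZVP//B3LYP-D3(BJ)/def2-SVP in the gas phase came out 4.5 kcal/mol too high. For the whole step you have a -10.4 kcal/mol reaction energy between the separate, relaxed molecules of the two sides, in electronic energy at ωB97M-V/def2-TZVP//B3LYP-D3(BJ)/def2-SVP in the gas phase.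

Next, the geometry. The reacting atoms form a ring of six atoms at the transition state, and its shape is exo. Start with the carbon-carbon contact: the optimised structure has a C3-C5 distance of 2.03 Å at the transition state. The forecast of 2.08 Å for C3-C5 came out 0.05 Å too long, which counts as a hit. Move across the ring to the oxygen, and you meet a C8-O9 distance of 2.01 Å. The forecast of 2.38 Å for C8-O9 came out 0.37 Å too long. The path closes on a C3-C5 distance of 1.58 Å at the product end of the path and a C8-O9 distance of 1.45 Å.

What does it cost to bend the two molecules into this geometry? The electronic distortion energy of partner B at B3LYP-D3(BJ)/def2-SVP in the gas phase, 18.1 kcal/mol, is smaller than that of partner A, 24.9 kcal/mol. Against that cost stands an electronic interaction energy of -22.5 kcal/mol between the two distorted partners at the transition state at B3LYP-D3(BJ)/def2-SVP in the gas phase.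

How far have the bonds come? The bond orders are of Wiberg's kind, in the IAO basis and the charges are IAO charges, at B3LYP-D3(BJ)/def2-SVP. The two new bonds show a C3-C5 bond order of 0.49 at the transition state and a C8-O9 bond order of 0.37. In the old framework you read a C4-C6 bond order of 1.49, a C3-C4 bond order of 1.29 and a C6-C8 bond order of 1.38. The carbonyl group shows a C5-O9 bond order of 1.38.

And the charge? Partner A has given up 0.25 e of charge at the transition state, and partner B has taken up 0.25 e of charge at the transition state.

Put the bond orders on a scale from start to finish. C3-C5 has made 52% of its change in bond order at the transition state, and C8-O9 has made 41% of its change in bond order. On average the two forming bonds stand at 46% of their change in bond order. The calculation also assigns a synchronicity of 0.88 at the transition state. Along the path the bonds change in one stage. On the position of the transition state, the blind forecast that the transition state would be central holds: the transition state is central.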